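In `N#CC[C:7](CC#N)=[S+:6][O-:3].CC(=O)[C:9]#[CH:5]>>CC(=O)[C:9]1=[CH:5][O:3][S:6][C:7]1(CC#N)CC#N`, the bonds to be made are C7-C9 and O3-C5. The step drawn here, read from left to right, is a 1,3-dipolar cycloaddition of a sulfine (a thiocarbonyl oxide) to an alkyne. No drawn connection between two atoms is gone on the product side; the two sides differ in the new bonds and in bond multiplicity. On the left, the sulfine has S6 joined to C7 by a double bond and to O3 by a single bond, with a formal positive charge on S6 and a formal negative charge on O3. C7 carries two identical cyanomethyl groups, each a methylene linked to a cyano group. The alkyne is a terminal one: C5 bears its hydrogen, and C9 bears an acetyl group. On the right stands one neutral molecule with a five-membered ring of O3, C5, C9, C7 and S6. C7-S6 drops to a single bond, and C9-C5 drops to a double bond. The formal charges of S6 and O3 are absent from the product. C7 now has four single bonds, to S6, C9 and the two methylene carbons, and C5 is an alkene carbon bearing O3. The two levels differ in how the energy is computed, not in the structures: the geometries are those of B3LYP-D3(BJ)/def2-SVP; the comparison is of electronic energies in the gas phase; reaction energies are differences between the separate, relaxed molecules of the two sides. At B3LYP-D3(BJ)/def2-SVP this step's reaction energy is -75.3 kcal/mol; at B3LYP-D3(BJ)/def2-TZVP it is -56.1 kcal/mol: a shift of +19.2 kcal/mol. For this class (679 counted steps), the same change of level shifts the reaction energy by +19.0 kcal/mol in the median, by +17.7 kcal/mol to +20.7 kcal/mol in eight of ten; among those counted, this step lies inside that span. On a further step of the class, add 19.0 kcal/mol to its reaction energy at B3LYP-D3(BJ)/def2-SVP to estimate the one at B3LYP-D3(BJ)/def2-TZVP, allowing 1.7 kcal/mol, that span's farthest reach from its median; the margin tells how well the one level can stand in for the other in this class, not how accurate either is. This step by the rule: -75.3 kcal/mol plus 19.0 kcal/mol comes to -56.3 kcal/mol; at B3LYP-D3(BJ)/def2-TZVP the calculation gives -56.1 kcal/mol, a gap of 0.2 kcal/mol, inside the margin.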